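Which bonds have to be made and which broken in `O=[C:7]=[CH:6]/[CH:2]=[C:8](/c1ccccn1)[CH:9]=[CH2:5]>>O=[C:7]1[CH2:5][CH:9]=[C:8](c2ccccn2)[CH:2]=[CH:6]1`? As drawn, from left to right, this step is a six-electron ring closure of a dienylketene to a cyclohexa-2,4-dienone. You can answer from the drawing: one bond is made, C7-C5, and no bond is broken. Every other change is a change of order along a chain of six carbons.

What is that chain? Start at C7, the ketene carbon. It bears no hydrogen, and it has one double bond to the oxygen and another to C6. C6 bears one hydrogen and is joined by a single bond to C2, which also bears one hydrogen. C2 has a double bond to C8. And what sits on C8? It bears no hydrogen; it carries a pyridine ring, attached through the ring carbon next to the ring nitrogen, and it is joined by a single bond to C9. C9 bears one hydrogen and has a double bond to C5, the methylene end of the chain. The two ends of the chain, C7 and C5, are the atoms that meet.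

Now read the changes of order. C7-C6 drops to a single bond. C2-C8 drops to a single bond. C9-C5 drops to a single bond. C6-C2 rises to a double bond, and C8-C9 rises to a double bond.

What do you have on the right? You have a new six-membered ring, closed by C7-C5. C7 keeps its oxygen and is now a ketone carbon, C5 is now a ring methylene, and the pyridine ring stays on C8.

Both barriers count from the minimum at the reactant end of the path, at B3LYP-D3(BJ)/def2-SVP, with geometries and harmonic frequencies of that level, as an ideal gas at 298.15 K and 1 atm; in this class one molecule passes through the saddle point. Added here are the changes in zero-point energy and thermal enthalpy and the entropy term, which is minus the temperature times the change in entropy. 6.4 kcal/mol in electronic energy, 7.5 kcal/mol in free energy: a correction of +1.1 kcal/mol. By itself the entropy term is +1.9 kcal/mol: on one molecule's way to the saddle point, translation and nearly all rotation stay as they were. 53 reactions counted for the class: a median correction of +1.0 kcal/mol, four in five between +0.6 kcal/mol and +1.2 kcal/mol; here it lies inside that range. What to try on a further reaction of the class: add 1.0 kcal/mol, allow a margin of 0.4 kcal/mol; at least four cases in five stayed inside that. Here: 7.4 kcal/mol by the sum, 7.5 kcal/mol by the calculation: 0.1 kcal/mol apart, inside the margin.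

How often such an estimate holds was counted on some computed cases of the class; for further cases it may hold less often.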